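`[CH3:6][OH:9].C[C@@H](Cl)[CH:1]=[O:8]`

The bonds that have to be made and broken, H6-C1, H9-O8, H6-C6 and O9-H9, take their labels from the numbered carbons and oxygens in the reaction as drawn, each hydrogen being named for the atom it starts on: `[CH3:6][OH:9].C[C@@H](Cl)[CH:1]=[O:8]>>[CH2:6]=[O:9].C[C@@H](Cl)[CH2:1][OH:8]`. The step drawn here, read from left to right, is an uncatalysed transfer of two hydrogens from an alcohol to a carbonyl group.

What are the molecules on each side? On the left stand methanol, `CO`, and a three-carbon aldehyde with a chlorine on its middle carbon, `C[C@@H](Cl)C=O`. On the right stand formaldehyde, `C=O`, and the matching primary alcohol, `C[C@@H](Cl)CO`, which still bears its chlorine.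

Which hydrogens move, and where do they go? Methanol gives up two of its hydrogens: H6 from its carbon, C6, and H9 from its oxygen, O9. H6 goes to the carbonyl carbon, C1, and H9 goes to the carbonyl oxygen, O8. Carbon therefore hands hydrogen to carbon, and oxygen hands hydrogen to oxygen.

Which bonds does that account involve? H6-C6 breaks and H6-C1 forms, a new bond at the carbonyl carbon. O9-H9 breaks and H9-O8 forms, a new bond at the carbonyl oxygen. Two bonds form and two break.

What becomes of the two carbon-oxygen bonds? C6-O9 rises to a double bond, so the alcohol carbon becomes the carbon of formaldehyde. C1-O8 drops to a single bond, so the aldehyde group becomes a hydroxyl-bearing methylene group. All of these changes belong to the one step drawn.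

What does each reacting atom bear? C6 bears two further hydrogens beside H6 and O9, and no carbon group; these two hydrogens stay on it in formaldehyde. O9 is bonded to C6 and H9 alone. C1 bears one hydrogen of its own, the oxygen O8 and one carbon neighbour. O8 is bonded to C1 alone on the left.

What sits next to the reacting atoms? The carbon neighbour of C1 bears the chlorine, a methyl group and one hydrogen. It is a stereocentre, drawn with the same configuration on both sides, and none of its bonds stands among those that change. The chlorine therefore sits one carbon away from C1.

Counted from the complex of the two partners, the energies are electronic, at B3LYP-D3(BJ)/def2-SVP in the gas phase; how far a bond has come is measured by the share made of its change in Wiberg bond order from end to end of the path. This step's barrier is 31.0 kcal/mol and its reaction energy +4.2 kcal/mol. The saddle point in numbers: H6-C1 1.33 Å (bond order 0.47), H9-O8 1.20 Å (bond order 0.43), H6-C6 1.34 Å (bond order 0.46) and O9-H9 1.18 Å (bond order 0.44). There the four forming and breaking bonds have come 49% of their way on the mean; in its class, 125 steps computed alike, the median is 51% and eight of ten lie between 48% and 53%: this step lies at the lower edge of that span, within a point of its end. These steps split at their median reaction energy, +6.0 kcal/mol: the less uphill half has its saddle points at a median of 50%, the other half at 52%: in this class the bonds have come less far at the saddle points of the less uphill steps; this step is of the less uphill half. Over 159 classes computed alike the classes' saddle points lie at a median of 26% in the most downhill third of the classes, by their median reaction energies (-108.0 kcal/mol to -34.6 kcal/mol), of 39% in the middle third and of 51% in the third at the uphill end (-9.5 kcal/mol to +38.3 kcal/mol); this step's class, at +6.0 kcal/mol, stands in the last third; for related steps textbooks know this direction, the more downhill the earlier the saddle point, as the Hammond postulate. On a next step of this step's class allow for 3 points to either side of the class's median: eight of ten or more of its steps lie within that; less far the less uphill that next step is.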